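On seeing `[SH-:3].C[N+:7](C)(C)[CH2:9]c1ccc(C#N)cc1>>N#Cc1ccc([CH2:9][SH:3])cc1.C[N:7](C)C`, the forecaster thought of an anion striking a carbon from the side opposite N7, with a neutral amine leaving. I start from that thought and from the drawing.

The step drawn here, read from left to right, is a bimolecular nucleophilic substitution at an onium salt by an anion. Partner A is `[SH-:3]`, which bears S3, and partner B is `C[N+:7](C)(C)[CH2:9]c1ccc(C#N)cc1`, which bears N7 and C9.

I read the structures. S3 carries a negative charge as drawn. N7 carries a positive charge and has four carbons on it: three methyl groups and C9. C9 is a methylene carbon between N7 and a six-membered ring. The ring bears a cyano group para to C9. S3-C9 forms. C9-N7 breaks. That is the whole change, and I commit to it.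

Now the forecast, in its own order. The forecaster reasoned that the two charges cancel in this step, so the polar medium should pull the barrier down, but that has the rule backwards: when charges cancel, a polar medium stabilises the separate ions more than the saddle point and raises the barrier. The forecaster reasoned that soft, polarizable sulfur should suit C9 well. It argued that the nitrogen should be a good leaving group since the departing amine is neutral. It thought the cyano group would make C9 more electrophilic and lower the barrier. The forecaster expected the ring to spread any partial charge at C9.

Then the shape. The forecaster mistakenly pictured two heavy, soft partners, though of S3 and N7 only the sulfur is heavy and soft, and it expected a roughly symmetric saddle point. It expected C9-N7 to be stretched and S3-C9 to stay clearly beyond its final length. The forecaster reasoned that the energy released should pull the saddle point toward the reactants. The forecaster concluded that the good leaving group should balance this pull and that the transition state would be central.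

I turn to the calculation, and to distances before anything else. I start with the bond that breaks. The calculation has a C9-N7 distance of 1.53 Å at the reactant end of the path. The saddle point stretches this to a C9-N7 distance of 2.15 Å at the transition state. On that distance, the forecast of 2.15 Å for C9-N7 came out exactly right, which counts as a hit.

Now the bond that forms. The path closes with an S3-C9 distance of 1.85 Å at the product end of the path. The saddle point shows an S3-C9 distance of 2.55 Å at the transition state. The forecast of 2.45 Å for S3-C9 came out 0.10 Å too short, which counts as a hit.

Is this a true saddle point? It carries a single imaginary frequency of 413i cm-1. Of the stretching of the two forming and breaking bonds in the imaginary mode, S3-C9 makes up 46%. Along the path the bonds change in one stage.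

How far have the bonds come? I need a measure for that. The charges are IAO charges and the bond orders are of Wiberg's kind, in the IAO basis, at B3LYP-D3(BJ)/ma-def2-SVP (with p functions on hydrogen). The saddle point has a bond order of 0.40 for S3-C9 at the transition state and a bond order of 0.35 for C9-N7. S3-C9 stands at 41% of its change in bond order, and C9-N7 stands at 61% of its change in bond order. The two forming and breaking bonds have made 51% of their change in bond order on average. Now the shape of the saddle point: the blind forecast that the transition state would be central holds: the saddle point is central.

Next, where the charge goes. I look at the sulfur in both places. The computed structures have S3 with a charge of -1.05 e at the reactant end of the path, then S3 with a charge of -0.68 e at the transition state. Partner A has given up 0.41 e of charge at the transition state, and partner B has taken up 0.41 e of charge at the transition state.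

Only the energies remain. What follows is electronic energy at ωB97M-V/def2-TZVP on geometries from B3LYP-D3(BJ)/ma-def2-SVP (with p functions on hydrogen) in a conductor-like polarizable continuum model of acetonitrile, with each barrier counted from the separated molecules, wherever nothing else is named; the geometries were optimised in that medium too. For the step as a whole, I note a -6.5 kcal/mol reaction energy in electronic energy between the separate, relaxed molecules of the two sides at ωB97M-V/def2-TZVP//B3LYP-D3(BJ)/ma-def2-SVP (with p functions on hydrogen) in a conductor-like polarizable continuum model of acetonitrile.

Now the climb itself. Keeping the structures of the saddle point and of the minima on both sides as B3LYP-D3(BJ)/ma-def2-SVP (with p functions on hydrogen) gave them, the barrier in electronic energy above the separated molecules in a conductor-like polarizable continuum model of acetonitrile is 17.4 kcal/mol at B3LYP-D3(BJ)/ma-def2-SVP (with p functions on hydrogen), 23.3 kcal/mol at M06-2X/def2-TZVP, 17.7 kcal/mol at PBE0-D3(BJ)/def2-TZVP, 23.9 kcal/mol at ωB97X-D/def2-TZVP and 22.5 kcal/mol at ωB97M-V/def2-TZVP. The blind forecast of 13.0 kcal/mol for the barrier in electronic energy above the separated molecules at ωB97M-V/def2-TZVP//B3LYP-D3(BJ)/ma-def2-SVP (with p functions on hydrogen) in a conductor-like polarizable continuum model of acetonitrile came out 9.5 kcal/mol too low.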